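The forecaster thought of one question on seeing the structures: what the nitro group should do for the step. The step as drawn is `CC(C)[C@:8](c1cccnc1)([C:6](=[O:5])[O-:4])[N+:2](=O)[O-:7]>>CC(C)[C:8](c1cccnc1)=[N+:2]([O-])[O-:7].[C:6](=[O:5])=[O:4]`. The step drawn here, read from left to right, is a loss of carbon dioxide from a nitroacetate anion.

C8 carries four groups: an isopropyl group, a pyridine ring, the nitro group through N2, and the carboxylate through C6, whose oxygens are O4 and O5. The one bond drawn as breaking is C6-C8, and one species gives two. On the right-hand side C6 stands in carbon dioxide, where O4-C6 rises to a double bond. In the other fragment C8-N2 rises to a double bond, and both oxygens on N2 are drawn singly bonded and negatively charged. The isopropyl group and the ring stay on C8 on both sides. The reactant has its net negative charge drawn on O4, while carbon dioxide is drawn neutral, so the net charge ends up in the fragment that holds N2.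

From these structures the forecaster reasoned that the electron pair left on C8 should pass to the nitro group. It reasoned that no free carbanion should appear, and that the negative charge should spread over the two oxygens on N2. The forecaster expected the new double bond to form in concert with the departure of the carboxyl carbon. The flattening of C8 was thought to help the step. The forecaster judged that the pyridine ring could spread some charge at the transition state. The forecaster concluded that these features should keep the barrier down. The forecaster pictured C6-C8 at the transition state as stretched, with considerable bonding still left in it. The forecaster assumed a step that releases energy, and it concluded that the transition state should sit central on the path.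

The calculation now takes over, beginning with the shape of the route between the two ends. The path runs in one stage, through a saddle point with a single imaginary frequency of 311i cm-1. The optimised reactant has C6-C8 measuring 1.62 Å at the reactant end of the path, and the saddle point has C6-C8 measuring 2.27 Å at the transition state. The forecast of 2.15 Å for C6-C8 was 0.12 Å too short, which counts as a hit.

Lengths give one view of the saddle point, and the electron count around it gives another. Bond orders are Wiberg bond orders in the IAO basis and charges are IAO charges, at B3LYP-D3(BJ)/ma-def2-SVP (with p functions on hydrogen). How far have the bonds moved by that point? The bond that breaks stands as C6-C8 with a bond order of 0.25 at the transition state. On the side of the departing carbon, the saddle point has O4-C6 with a bond order of 1.78 and C6-O5 with a bond order of 1.78. On the side of the nitrogen, it has C8-N2 with a bond order of 1.21 and N2-O7 with a bond order of 1.29. C6-C8 has made 70% of its change in bond order. As to the place of the saddle point on the path, the blind forecast that the transition state would be central does not hold: this is a late transition state.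

The two carbons of the breaking bond can also be followed by their charges. The calculation goes from 0.51 e on C6 at the reactant end of the path to 0.61 e on C6 at the transition state. On the other carbon, it goes from 0.01 e on C8 at the reactant end of the path to -0.08 e on C8 at the transition state.

What remains is the energy of the step. Unless something else is named, an energy here is an electronic energy at ωB97M-V/def2-TZVP on geometries from B3LYP-D3(BJ)/ma-def2-SVP (with p functions on hydrogen) in a conductor-like polarizable continuum model of water and a barrier is counted from the minimum at the reactant end of the path; the geometries were optimised in that medium too. The calculation assigns the step a reaction energy of 5.6 kcal/mol at ωB97M-V/def2-TZVP//B3LYP-D3(BJ)/ma-def2-SVP (with p functions on hydrogen) in a conductor-like polarizable continuum model of water, in electronic energy, between the minima at the two ends of the path. At this level and between these minima, the forecaster's assumption that the step releases energy does not hold.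

Three comparisons across media come next. For the least polar of the three, the barrier, counted from the reactant at its lowest located minimum, rises by 4.7 kcal/mol on the way from the gas phase into a conductor-like polarizable continuum model of dichloromethane, at B3LYP-D3(BJ)/ma-def2-SVP (with p functions on hydrogen), both on the geometries optimised in a conductor-like polarizable continuum model of water, in electronic energy. In the second comparison, the barrier, counted from the reactant at its lowest located minimum, rises by 5.3 kcal/mol on the way from the gas phase into a conductor-like polarizable continuum model of acetonitrile, at B3LYP-D3(BJ)/ma-def2-SVP (with p functions on hydrogen), both on the geometries optimised in a conductor-like polarizable continuum model of water, in electronic energy. In the third, the barrier, counted from the reactant at its lowest located minimum, rises by 5.4 kcal/mol on the way from the gas phase into a conductor-like polarizable continuum model of water, at B3LYP-D3(BJ)/ma-def2-SVP (with p functions on hydrogen), both on the geometries optimised in a conductor-like polarizable continuum model of water, in electronic energy.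

The height of the climb itself closes the account. Level after level on the same structures (the saddle point and the minima on both sides, from B3LYP-D3(BJ)/ma-def2-SVP (with p functions on hydrogen)), the barrier in electronic energy above the minimum at the reactant end of the path in a conductor-like polarizable continuum model of water reads 9.4 kcal/mol at B3LYP-D3(BJ)/ma-def2-SVP (with p functions on hydrogen), 12.1 kcal/mol at M06-2X/def2-TZVP, 10.6 kcal/mol at PBE0-D3(BJ)/def2-TZVP, 12.1 kcal/mol at ωB97X-D/def2-TZVP and 13.7 kcal/mol at ωB97M-V/def2-TZVP. The blind forecast of 18.0 kcal/mol for the barrier in electronic energy above the minimum at the reactant end of the path at ωB97M-V/def2-TZVP//B3LYP-D3(BJ)/ma-def2-SVP (with p functions on hydrogen) in a conductor-like polarizable continuum model of water was 4.3 kcal/mol too high.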